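Let us start with what you can read off the drawing of `N/[CH:1]=[C:2](\N)C[O:5][CH:4]=O`. C1 and C2 are joined by a double bond, and each of them carries an amino group. C2 also carries a methylene group, the methylene is bonded to O5, and O5 is bonded to the formyl carbon C4, which has its own carbonyl oxygen. Now look at the product, `N[C@@H:1]([CH:4]=O)[C@@:2]1(N)C[O:5]1`. The formyl group sits on C1, and O5, the methylene carbon and C2 make up a ring of three atoms. What has to happen? C4-C1 forms, C2-O5 forms, C4-O5 breaks, and C2-C1 drops to a single bond. The four reacting atoms C1, C2, O5 and C4 make a ring of four atoms at the transition state.

What would you expect with nothing but these structures? The forecaster mistakenly held that the two amino groups push electron density onto C1 (only the one on C2 does, while the one on C1 pushes it onto C2), and so reasoned that C1 should attack the formyl carbon. It reasoned that C2 would then take on iminium-like character. The forecaster thought that O5 could reach C2 comfortably only once it had let go of C4, so the cleavage should come before the ring closure. The forecaster pictured a charge-separated stage hidden behind the new carbon-carbon bond, and it expected a profile in two stages through a single saddle. On the height, the forecaster argued that an ester carbonyl should be a poor electrophile, that the small ring in the product should cost energy and that the diamino alkene would give up its conjugation. It reasoned that the charge separation would find scant relief without a surrounding medium. The saddle itself was expected midway along the coordinate.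

Now walk the path. Two conventions: bond orders are Wiberg bond orders in the IAO basis, and the level is B3LYP-D3(BJ)/def2-SVP in the gas phase and the energies are given in electronic energy, unless something else is named; a barrier is counted from the minimum at the reactant end of the path.

Where do the four atoms stand at the reactant end of the stretch? The calculation gives a clear view of them: at 1% of the stretch of the path in which the bonds change the electronic energy at B3LYP-D3(BJ)/def2-SVP in the gas phase is 22.7 kcal/mol above the minimum at the reactant end of the path, with C4-C1 at 2.66 Å (bond order 0.03), C2-O5 at 2.38 Å (0.02), C4-O5 at 1.37 Å (0.99).

Next, look for the top of the profile. The calculation places it plainly: the transition state lies at 51% of the stretch of the path in which the bonds change. On the position: the blind forecast that the transition state would be central holds: judged by how far the bond changes have come, the transition state is central.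

How high is that top? The calculation gives a 48.5 kcal/mol barrier in electronic energy above the minimum at the reactant end of the path at B3LYP-D3(BJ)/def2-SVP in the gas phase. Beside it stands a 49.3 kcal/mol barrier in electronic energy above the minimum at the reactant end of the path at ωB97M-V/def2-TZVP//B3LYP-D3(BJ)/def2-SVP in the gas phase. On the height: the blind forecast of 40.0 kcal/mol for the barrier in electronic energy above the minimum at the reactant end of the path at B3LYP-D3(BJ)/def2-SVP in the gas phase came out 8.5 kcal/mol too low.

Which of the two bonds to O5 has come further at the saddle? According to the calculation, at the transition state, C2-O5 is less advanced than C4-O5. And the new carbon-carbon bond against the ring closure? Here along the path C4-C1 changes before C2-O5. On the sequence at O5: the blind forecast that C4-O5 would change before C2-O5 along the path holds: along the path C2-O5 lags behind C4-O5.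

Does the profile show separate stages? On the shape: the forecast that the path would run in two stages does not hold: the path runs in one stage.

Finally, go to the product end and look at the three-membered ring and at the distance between O5 and its old partner: at 99% of the stretch of the path in which the bonds change the electronic energy at B3LYP-D3(BJ)/def2-SVP in the gas phase is 34.5 kcal/mol above the minimum at the reactant end of the path, with C4-C1 at 1.53 Å (bond order 0.94), C2-O5 at 1.56 Å (0.74), C4-O5 at 2.40 Å (0.06).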